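How high is the barrier on this cobalt complex? Let us begin with the drawing and leave the answer for the end: `[CoH:3]<-1(<-[C-:6]#[O+])(<-[C-]#[O+])(<-[CH2:5]=[CH:1]1CC[C@@]1(N(C(CC)=O)N=C(NC(CC)=O)S1)C)<-[P:4](c1ccccc1)(c1ccccc1)c1ccccc1>>[Co:3]([C@H:1]([CH3:5])CC[C@]1(SC(NC(=O)CC)=NN1C(CC)=O)C)(<-[C-:6]#[O+])(<-[P:4](c1ccccc1)(c1ccccc1)c1ccccc1)<-[C-]#[O+]`

The step is a hydride shift from cobalt to the end carbon of a bound alkene.

Read the metal before anything else. At the start Co3 holds triphenylphosphine and two carbon monoxide ligands. The phosphine is bonded through P4, and C6 is the labelled carbon of a carbon monoxide ligand, which gives us a fixed marker on the metal. Co3 also carries H3, and it holds the alkene C1-C5 side-on. C5 is the bare end of that alkene, while C1 carries a chain ending at a thiadiazoline ring, which bears a methyl group, a propanoyl group and a propanamide group. That far ring takes no part in the bonds of this step. In the end drawing, C1 is bonded to Co3 as an alkyl carbon, and C5 has become a methyl group holding the former H3, with the phosphine and both carbon monoxide ligands still on cobalt.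

Now the moving atoms are H3, C5 and C1, all around Co3. C5-H3 forms while Co3-H3 and Co3-C5 turn into an agostic contact.

The energies and coordinates rest on a neural network potential, OrbMol v2; OrbMol v2 was fitted to ωB97M-V/def2-TZVPD, and a small network trained at that level on similar steps corrected geometries and energies alike.

The drawing leaves several questions open. How does the alkene lie when the step begins? At the start the alkene lies across the line from Co3 to H3, so its turn is part of the climb. How do the phosphine and the moving hydrogen sit on the metal? At the start P4 stands beside H3 on Co3, and at the end it still stands beside H3. Does the metal let go of the new bond once it has formed? At the end H3 and C5 are held by Co3 in an agostic contact, which the drawing leaves out. Which spin state applies? The complex was computed as a singlet throughout. Were other arrangements around cobalt tried? Forms with the ligands rearranged were not computed. And what about the rest of the molecule? No other reactive group of the molecule was tried.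

Now follow the shape through the three points, beginning with the hydrogen on the metal. At the transition state Co3-H3 reads 1.50 Å; it is 1.47 Å before the step and 1.76 Å after the step. Its new partner comes next. C5-H3 runs from 1.63 Å in the transition structure to 1.16 Å after the step. The angle Co3-H3-C5 is 84° at the transition state. Then take the end carbon and its grip on cobalt. Before the step Co3-C5 is 2.06 Å, at the transition state 2.11 Å, after the step 2.20 Å. Inside the alkene, C1-C5 is 1.40 Å before the step, 1.40 Å at the transition state and 1.50 Å after the step. The inner carbon tells its own part of the story. At the transition state Co3-C1 is 2.07 Å, after the step 1.95 Å. Our marker on the metal completes the picture. Co3-C6 is 1.81 Å before the step, 1.77 Å at the saddle point and 1.76 Å after the step.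

Now we can return to your question.

The scale is gas-phase electronic energy, from the first minimum.

The answer is a 10.4 kcal/mol barrier.

One initial conformer lies behind the barrier.

The end lies at 0.0 kcal/mol against the start, which counts as level. Electronic energies contain no zero-point energy, while a hydrogen moves in this step. The drawing fixed which carbon ends on cobalt, and the calculation did not choose it.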